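`C[S@:6](=[O:4])[C@@:5](C)(Cc1c(F)c(F)c(F)c(F)c1F)[CH3:7]`

A methyl group, the oxygen O4 and the carbon C5 sit on the sulfur S6 of the reactant in `C[S@:6](=[O:4])[C@@:5](C)(Cc1c(F)c(F)c(F)c(F)c1F)[CH3:7]>>C[S:6][OH:4].C[C:5](Cc1c(F)c(F)c(F)c(F)c1F)=[CH2:7]`. The step drawn here, read from left to right, is a sulfoxide syn elimination. Three carbon substituents stand on C5 beside S6: a methyl group, the methyl carbon C7, and a methylene group that links C5 to a pentafluorophenyl ring. This six-membered ring carries a fluorine atom on each of its five carbons that do not bear the methylene link. C7 carries three hydrogens, and H7 is the one named. The sulfur S6 is drawn as a stereocentre in the reactant. H7 passes from C7 to O4: the H7-C7 bond breaks and the H7-O4 bond forms. The C5-S6 bond breaks in the same step, and one molecule becomes two. The C7-C5 bond rises to a double bond, and the S6-O4 bond drops to a single bond. One product is a sulfenic acid, in which S6 has just two partners, the methyl group and O4, and O4 carries the former H7. The other product is an alkene whose carbon C7 is a terminal methylene end with two hydrogens, while C5 keeps its methyl group and the link to the pentafluorophenyl ring. Every structure stays as optimised in the gas phase; a solvent model changes the energy alone; every barrier is taken from the reactant at its lowest located minimum; all barriers rest on electronic energies from B3LYP-D3(BJ)/def2-SVP. This step's barrier stands at 25.4 kcal/mol in a conductor-like polarizable continuum model of acetonitrile and at 24.6 kcal/mol in the SMD (solvation model based on density) continuum model of acetonitrile: the change of model shifts the barrier by -0.8 kcal/mol. Among the steps counted for the class, 96 in all, the barrier shifts by a median of -0.8 kcal/mol, in eight of ten steps by -1.0 kcal/mol to -0.4 kcal/mol; this step belongs to those counted and lies within that span. For a further step that belongs to this class, the estimate of the barrier in the SMD model of acetonitrile is the value in the conductor-like model of acetonitrile less 0.8 kcal/mol, the margin being 0.4 kcal/mol, the farthest that the span runs from its median; that margin is on the change of model alone. For the step at hand, 25.4 kcal/mol less 0.8 kcal/mol gives 24.6 kcal/mol, the very value computed in the SMD model of acetonitrile, to the tenth; without the 0.8 kcal/mol of the rule the gap is 0.8 kcal/mol. On the same geometries the more reliable ωB97M-V/def2-TZVP puts this step's gas-phase barrier 12.3 kcal/mol higher than B3LYP-D3(BJ)/def2-SVP does.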